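A: Take this structure: `CCOC(=O)C1=C(C)N=C(C)/[C:1](=C(/O)OCC)[C@H]1[c:8]1c(C)o[n:5][c:6]1-[c:2]1[c:3]([Cl:9])ccc[cH:7]1`. Both geometries and energies are those of OrbMol v2, which is a neural network potential.

B: Let us begin at the far left, with the ethyl ester. Its carbonyl carbon sits on a six-membered ring that holds a single nitrogen and two methyl groups.

A: Go on around that ring and you reach C1, which carries an exocyclic double bond to a carbon bearing a hydroxyl group and an ethoxy group.

B: Bonded to C1 is the ring carbon with its lone hydrogen, and that carbon holds C8 of a five-membered ring. This second ring contains an oxygen bonded to N5, and it carries a methyl group on the carbon between C8 and that oxygen.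

A: Beyond C8 lies C6, bonded to N5 and to C2 of a benzene ring. We have arrived at the moving part. No bond forms or breaks: this is a rotation around the bond linking two aromatic rings, through the plane.

B: What sits around that bond? Around C6-C2, C3 bears a chlorine, C7 bears a hydrogen, C8 bears a branched alkyl carbon and N5 is bare.

A: And who meets whom on the way through? Going through the plane brings C8 past C7 and N5 past C3.

B: The drawing leaves the shape open. How far does the angle between the rings travel, and does the bond itself stretch?

A: In the starting form the angle between the two ring planes is about 85°, at the top of the barrier 5°, in the final form about 85°. C6-C2 keeps the value 1.48 Å from start to end.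

B: Which dihedral angle follows the turn?

A: At the top of the barrier the dihedral angle C8-C6-C2-C3 comes to 175°.

B: How tight do the two passing contacts become?

A: Where C8 passes C7, C1···H7 closes to 2.39 Å at the top of the barrier. Where N5 passes C3, the nearest approach is N5···Cl9 at 2.87 Å. The potential imitates ωB97M-V/def2-TZVPD.

B: Does the angle at C6 open to make room for them?

A: The angle C8-C6-C2 passes from 127° through 130° at the top of the barrier to 128°.

B: What about the energies? Gas-phase electronic energy is meant, counted from the first minimum.

A: The turn through the plane takes a climb of 12.3 kcal/mol to the saddle point. A single starting conformer underlies the barrier.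

B: Does either end of the turn lie lower?

A: The end minus the start is 0.7 kcal/mol, too little to call one the lower. Only this passage was computed, not the one that brings C8 past C3.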